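How far have the two new bonds come at the saddle point, and what does reaching it cost? The step as drawn is `C=C[C:1]#[N+:7][O-:9].C[C:4](c1ncco1)=[O:3]>>C=C[C:1]1=[N:7][O:9][C@@:4](C)(c2ncco2)[O:3]1`. The step drawn here, read from left to right, is a 1,3-dipolar cycloaddition of a nitrile oxide to a carbonyl group. Partner A is `C=C[C:1]#[N+:7][O-:9]`, which bears C1, N7 and O9, and partner B is `C[C:4](=[O:3])c1ncco1`, which bears O3 and C4.

What do the structures alone settle? In partner A, C1 carries a vinyl group and is triple-bonded to N7, which bears a formal positive charge; O9, attached to N7, bears a formal negative charge. In partner B, C4 carries a methyl group and a five-membered ring holding one nitrogen and one oxygen, and it is double-bonded to O3. Two bonds form, C1-O3 and O9-C4, so the partners are tied at both ends. O3-C4 drops to a single bond, and C1-N7, drawn triple in partner A, is drawn double in the product. The product carries a new ring of five atoms, and C4 ends up bonded to two oxygens. The vinyl group and the five-membered ring on C4 are drawn unchanged on both sides.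

The drawings leave the saddle point open. How long are the two new contacts there? The optimised structure has 1.92 Å for C1-O3 and 2.20 Å for O9-C4 at the transition state. For comparison, the finished bonds stand as C1-O3 at 1.36 Å at the product end of the path and O9-C4 at 1.45 Å.

Do distances tell how much bond exists between two atoms? That takes a second measure. By bond order is meant the Wiberg bond order in the IAO basis, by charge the IAO charge, at B3LYP-D3(BJ)/def2-SVP. On that measure, the saddle point has C1-O3 with a bond order of 0.34 at the transition state and O9-C4 with a bond order of 0.25. Set against the whole change along the path, C1-O3 has made 33% of its change in bond order, and O9-C4 has made 27% of its change in bond order. Are the two in balance? As one figure, the pair stands at a synchronicity of 0.91 at the transition state. And the bonds already present in the partners? Here the saddle point has C1-N7 with a bond order of 2.05 at the transition state, O3-C4 with a bond order of 1.50 and N7-O9 with a bond order of 1.33.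

Where does this place the saddle point between the two ends? The saddle point is early. Does an intermediate interrupt the way? The path runs in one stage.

Only now does an energy belong here: energies are given in free energy (harmonic, 1 atm) at ωB97M-V/def2-TZVP//B3LYP-D3(BJ)/def2-SVP in the gas phase, unless something else is named, and a barrier is counted from the complex of the two partners. How high is the climb? The calculation gives a 20.4 kcal/mol barrier in free energy (harmonic, 1 atm) above the complex of the two partners at ωB97M-V/def2-TZVP//B3LYP-D3(BJ)/def2-SVP in the gas phase.

Which partner pays for getting into shape? The electronic distortion energy of partner A at B3LYP-D3(BJ)/def2-SVP in the gas phase, 24.4 kcal/mol, is larger than that of partner B, 4.7 kcal/mol. What comes back once the distorted partners meet? Between them stands an electronic interaction energy of -21.0 kcal/mol between the two distorted partners at the transition state at B3LYP-D3(BJ)/def2-SVP in the gas phase. Does charge pass from one to the other? Partner A has given up 0.05 e of charge at the transition state, and partner B has taken up 0.05 e of charge at the transition state.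

Where does the step end? The path finishes with a -25.8 kcal/mol reaction energy in free energy (harmonic, 1 atm) between the minima at the two ends of the path at ωB97M-V/def2-TZVP//B3LYP-D3(BJ)/def2-SVP in the gas phase.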